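`CC(=O)[N-:2]/[N+:6](C)=[N:8]/C.c1cncc([C:9]#[CH:7])c1>>CC(=O)[N:2]1[N:6](C)[N:8](C)[CH:7]=[C:9]1c1cccnc1`

`C/[N:8]=[N+:6](\C)[N-:2]C(=O)C(F)(F)F.c1cncc([C:9]#[CH:7])c1>>C[N:8]1[N:6](C)[N:2](C(=O)C(F)(F)F)[C:9](c2cccnc2)=[CH:7]1`

Taken from left to right as drawn, the one reaction is a 1,3-dipolar cycloaddition of an azimine to an alkyne and so is the other.

The single change between the two structures lies on N2: the acetyl member carries an acetyl group there, the trifluoroacetyl member a trifluoroacetyl group, in which three fluorine atoms stand in the place of the three methyl hydrogens. The left-hand side of each reaction holds two molecules. One is an open-chain azimine, with the nitrogen atoms N2, N6 and N8 in a row, a formal negative charge on N2, a formal positive charge on N6, and a methyl group on each of N6 and N8. The other is the terminal alkyne common to both members, with hydrogen on C7 and a pyridine ring on C9. The right-hand side holds one molecule, a five-membered ring of N2, N6, N8, C7 and C9 that carries no formal charges. It has two bonds that the left-hand side lacks, N8-C7 and N2-C9, and these close the ring. No bond between two atoms is gone. N8-N6, double on the left, drops to a single bond, and C7-C9, triple on the left, is double on the right. On both sides the changed group stands directly on N2, an atom whose bonds change. Its carbonyl carbon is bonded to N2, and the fluorine atoms or methyl hydrogens lie further off, on the carbon beyond.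

Which member has the lower, that is the more negative, reaction energy is said only for differences above 1.0 kcal/mol; only the kind of energy changes; level and medium stay B3LYP-D3(BJ)/def2-SVP and the gas phase; the same structures, optimised at B3LYP-D3(BJ)/def2-SVP, are used for both kinds of energy, and the harmonic frequencies come from that level; a reaction energy is, for both members, the difference between the separate, relaxed molecules of the two sides, left-hand side subtracted from right-hand side; free energy is meant at 298.15 K, with each molecule as an ideal gas at 1 atm; where two molecules become one, the free motion of two is traded for vibration in one, and the entropy so lost puts the reaction energy in free energy above the electronic one. The acetyl member's reaction energy in electronic energy amounts to -66.0 kcal/mol, the trifluoroacetyl member's to -64.3 kcal/mol: the acetyl member is lower in reaction energy by 1.7 kcal/mol. The acetyl member has a reaction energy of -47.6 kcal/mol in free energy, the trifluoroacetyl member one of -45.3 kcal/mol; the difference comes to 2.3 kcal/mol, and the lower value belongs to the acetyl member. The difference, the trifluoroacetyl member's reaction energy less the acetyl member's, is what a formal exchange would cost or give: the trifluoroacetyl member's reaction forwards together with the acetyl member's backwards. On going from electronic energy to free energy the reaction energy of the acetyl member shifts by +18.4 kcal/mol, the one of the trifluoroacetyl member by +19.0 kcal/mol: the difference goes from +1.7 kcal/mol to +2.3 kcal/mol, a change of 0.6 kcal/mol. Within the class (570 counted pairs from 377 reactions), 0.7 kcal/mol is the median size of a difference's change, 17.1 kcal/mol that of a reaction energy's shift; in eight pairs out of ten the change is 1.3 kcal/mol or less; a lower member is named in electronic energy in 447 pairs; in free energy that member stays lower in 418, gives way in 1, and the call is too close in 28; this pair was itself counted. For one more pair from the class, take the difference in free energy to be its value in electronic energy: within 1.3 kcal/mol of that value eight times out of ten; in 418 of the 447 ranked pairs the lower member stays the same; for a single reaction energy the median shift is 17.1 kcal/mol, two times the difference's 0.7 kcal/mol or more; the 1.3 kcal/mol reflects how the differences scatter, not how accurate the harmonic treatment is. In this pair the difference changes by 0.6 kcal/mol, within the rule's 1.3 kcal/mol; the acetyl member stays the lower member, in electronic energy and in free energy.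

How often such an estimate holds was counted on some computed cases of the class; for further cases it may hold less often.

On the same geometries the more reliable ωB97M-V/def2-TZVP gives electronic reaction energies of -64.2 kcal/mol for the acetyl member and -61.2 kcal/mol for the trifluoroacetyl member.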